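Look at the five-membered carbon ring in this reaction, with labels on the reacting atoms: `C[C@@:8]1([CH:2]=O)[CH:6]=[CH:9][CH:7]=[C:5]1C1CCCC1>>C[C:8]1=[CH:6][CH:9]=[CH:7][C@:5]1(C1CCCC1)[CH:2]=O`. Walk round the ring on the left: C8, C6, C9, C7, C5, and back to C8. C8 holds four bonds to carbon. It carries a methyl group and a formyl group, and the carbon of that formyl group is C2. Right next to C8 stands C5, which carries a cyclopentyl group and is drawn with a double bond to C7. The other double bond of the ring joins C6 and C9. C6, C7 and C9 each carry one hydrogen, on both sides of the arrow.

The step drawn here, read from left to right, is a [1,5]-sigmatropic shift of an acyl group around a cyclopentadiene ring.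

Now read the right side. The formyl group has changed its place: C2 now sits on C5, the ring neighbour of C8. C5 thus holds four bonds to carbon, with the cyclopentyl group still on it, and the methyl group stays on C8. One bond forms and one breaks: C2-C5 forms and C2-C8 breaks. You can also see what this does to the ring as drawn. C8-C6 rises to a double bond, and so does C7-C9. C5-C7 drops to a single bond, and so does C9-C6. The carbon-oxygen double bond of the formyl group is drawn alike on both sides.

Now for the path. The level is B3LYP-D3(BJ)/def2-SVP in the gas phase and the energies are given in electronic energy, unless something else is named; a barrier is counted from the minimum at the reactant end of the path. The bond orders are of Wiberg's kind, in the IAO basis and the charges are IAO charges.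

Where on the path does the transition state lie? The transition state comes at 46% of the stretch of the path in which the bonds change. Judged by how far the bond changes have come, the transition state is central. The path has a single stage.

How high does it stand? The climb comes out as a 12.6 kcal/mol barrier in electronic energy above the minimum at the reactant end of the path at B3LYP-D3(BJ)/def2-SVP in the gas phase. Beside it stands a 13.2 kcal/mol barrier in electronic energy above the minimum at the reactant end of the path at ωB97M-V/def2-TZVP//B3LYP-D3(BJ)/def2-SVP in the gas phase.

What lengths do C2-C5 and C2-C8 have on the far side of the transition state? At 51% of the stretch of the path in which the bonds change the electronic energy at B3LYP-D3(BJ)/def2-SVP in the gas phase is 12.1 kcal/mol above the minimum at the reactant end of the path, with C2-C5 at 1.82 Å (bond order 0.53), C2-C8 at 1.92 Å (0.37).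

And what do C2-C5 and C2-C8 show near the close of the stretch in which they change? At 97% of that stretch the energy is 0.5 kcal/mol, with C2-C5 at 1.57 Å (bond order 0.86), C2-C8 at 2.24 Å (0.09).

At 97% of that stretch the path is not yet at its end: the energy there lies 2.6 kcal/mol above the minimum at the product end of the path. For the step as drawn, the calculation gives a -2.1 kcal/mol reaction energy in electronic energy between the minima at the two ends of the path at B3LYP-D3(BJ)/def2-SVP in the gas phase.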